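`C[CH:4]([C:5](=O)O)[NH:6]/[N:9]=[N:8]\[H]`

The bonds change in a ring of six atoms: C4, C5, N6, N9, N8 and H8. In the reactant `C[CH:4]([C:5](=O)O)[NH:6]/[N:9]=[N:8]\[H]`, C4 carries a methyl group, the carboxylic acid carbon C5 and the amine nitrogen N6. N6 is joined to N9, N9 is doubly bonded to N8, and N8 holds H8. The products are `C[CH2:4][NH:6][C:5](=O)O` and `[N:8]#[N:9]`.

Reading the two sides against each other gives the list of changes. C4-H8 forms and N6-C5 forms. N8-H8 breaks, N6-N9 breaks and C4-C5 breaks. The acid carbon thus moves from C4 to N6, the hydrogen moves from N8 to C4, and N9 and N8 leave as dinitrogen.

Three questions are open. Where on the path does the transition state lie? Do the five bonds change in one stage or in several? And how high is the barrier?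

Some conventions come in at this point: bond orders are Wiberg bond orders in the IAO basis, and the level is B3LYP-D3(BJ)/def2-SVP in the gas phase and the energies are given in electronic energy, unless something else is named; a barrier is counted from the minimum at the reactant end of the path.

Where do the atoms stand at the reactant end of the stretch? The distances to look at are those from H8 to C4 and from C5 to N6, beside the three bonds that are to break. In the calculation, at 1% of the stretch of the path in which the bonds change the electronic energy at B3LYP-D3(BJ)/def2-SVP in the gas phase is 16.3 kcal/mol above the minimum at the reactant end of the path, with C4-H8 at 2.19 Å (bond order 0.01), N6-C5 at 2.12 Å (0.06), N8-H8 at 1.04 Å (0.88), N6-N9 at 1.50 Å (1.02), C4-C5 at 1.52 Å (0.92).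

Which of the bonds moves ahead of the hydrogen? As for the link between the amine nitrogen and the departing pair of nitrogens, along the path N6-N9 changes before C4-H8, and along the path N8-H8 lags behind N6-N9.

Where is the saddle point? On the computed path, the transition state lies at 37% of the stretch of the path in which the bonds change. Judged by how far the bond changes have come, the transition state is early. There, at the transition state, C4-C5 is less advanced than N6-N9, and at the transition state, N6-C5 is further along than C4-H8.

How many stages does the path have? Along the path the bonds change in one stage.

Next to look at is the hydrogen on its way between N8 and C4, and with it the acid carbon between C4 and N6. Beyond the saddle point, at 49% of the stretch of the path in which the bonds change the electronic energy at B3LYP-D3(BJ)/def2-SVP in the gas phase is 42.6 kcal/mol above the minimum at the reactant end of the path, with C4-H8 at 1.43 Å (bond order 0.47), N6-C5 at 1.54 Å (0.82), N8-H8 at 1.34 Å (0.37), N6-N9 at 2.13 Å (0.20), C4-C5 at 1.80 Å (0.30).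

How high is the climb? The path itself has a barrier of 58.9 kcal/mol in electronic energy above the minimum at the reactant end of the path at B3LYP-D3(BJ)/def2-SVP in the gas phase. On the same geometries, the second method yields a barrier of 63.3 kcal/mol in electronic energy above the minimum at the reactant end of the path at ωB97M-V/def2-TZVP//B3LYP-D3(BJ)/def2-SVP in the gas phase.

One question remains, on the two bonds that H8 takes part in. Does the hydrogen let go of one partner and then bind the other, or are the two events one? The computed bond orders settle it: along the path N8-H8 and C4-H8 change together.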